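Which groups sit on and next to the reacting atoms in `C[C:9]#[N+:2][CH2-:1].C[C:5]#[C:7]c1cccc([N+](=O)[O-])c1>>C[C:9]1=[N:2][CH2:1][C:7](c2cccc([N+](=O)[O-])c2)=[C:5]1C`? In the first molecule, C9 carries a methyl group and is triply bonded to N2, which bears a formal positive charge. N2 is joined to C1, a methylene end with a formal negative charge. In the second molecule, the triple bond C5-C7 has a methyl group on C5 and a phenyl ring on C7, and that ring carries a nitro group meta to C7.

As drawn, from left to right, this step is a 1,3-dipolar cycloaddition of a nitrile ylide to an alkyne.

Which atoms meet? The methyl-bearing carbons meet each other: C9-C5 forms. The methylene end meets the aryl-bearing alkyne carbon: C1-C7 forms. Two new carbon-carbon bonds arise in the same step.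

What happens to the two triple bonds and the formal charges? The triple bond C5-C7 of the alkyne is a double bond in the product, and the carbon-nitrogen triple bond of the ylide is a double bond there as well. The formal charges on N2 and C1 are gone.

What is new in the product? It has a five-membered ring of C9, N2, C1, C7 and C5. C1 is now a ring methylene group, C7 bears the nitrophenyl ring, and C5 and C9 each bear a methyl group.

The geometries come from B3LYP-D3(BJ)/def2-SVP; the barriers, electronic energies in the gas phase, count from the separated molecules. +3.5 kcal/mol: by so much this step's barrier moves from B3LYP-D3(BJ)/def2-SVP, 5.0 kcal/mol, to ωB97M-V/def2-TZVP, 8.5 kcal/mol. Of its class 143 steps are computed alike: for them that move has a median of +2.8 kcal/mol, and eight of ten lie between +2.2 kcal/mol and +3.5 kcal/mol: this step lies at the upper edge of that span. Add the class's median to a barrier at B3LYP-D3(BJ)/def2-SVP: in eight of ten or more of these steps the sum lay within 0.7 kcal/mol of the barrier at ωB97M-V/def2-TZVP; on a next step of the class allow for as much. This step itself: 5.0 kcal/mol at B3LYP-D3(BJ)/def2-SVP against 8.5 kcal/mol at ωB97M-V/def2-TZVP, 3.5 kcal/mol apart; with the median added 7.8 kcal/mol, 0.7 kcal/mol apart: within the allowance. This step belongs to the 143 steps counted.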